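Here is what stands on the board: `c1cccc(CCC(=O)N(c2[c:9]c(-c3csc(=O)[nH]3)ccc2NS(=O)(c2sccc2)=O)C[CH:7]=[CH2:5])c1>>c1(=O)scc(-c2ccc(c3N(C[CH:7][CH2:5][c:9]23)C(CCc2ccccc2)=O)NS(=O)(c2sccc2)=O)[nH]1`. On the left, C9 is an arene carbon with an open valence. One of its ring neighbours bears the amide nitrogen, and the other bears a five-membered ring holding sulfur and nitrogen. The amide nitrogen also carries the allyl group, with C7 as its inner alkene carbon and C5 as its terminal methylene carbon. On the right, the open valence sits at C7. The drawing shows a six-membered ring closure by an aryl radical onto an allyl group. We have one bond to make: C5-C9 forms, and C5-C7 becomes single.

What should we make of this from the drawing alone? The forecaster reasoned that an aryl radical is very reactive. It reasoned that the step trades a weak carbon-carbon pi bond for a strong sigma bond to an aromatic carbon. From the structures one would expect an early transition state and a small intrinsic barrier. The forecaster argued that the in-plane approach to C5 should cost some distortion. Freezing the rotations of the allyl tether should add a free-energy cost. The forecaster reasoned that an early transition state should leave the forming C5-C9 bond long.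

Now we turn to the numbers. Both energies and geometries were taken from the neural network potential OrbMol v2. The zero is the path's first minimum, with gas-phase free energy (low modes treated after Grimme, at 298 K and 1 atm).

For the new bond we have a C5-C9 separation of 2.26 Å at the transition state and a C5-C9 distance of 1.52 Å in the path's last minimum. The blind forecast of 2.30 Å for C5-C9 at the saddle came out 0.04 Å too long. The carbon-carbon double bond of the allyl group shows C5-C7 of length 1.33 Å at the path's reactant end, a C5-C7 distance of 1.35 Å at the saddle and a C5-C7 distance of 1.49 Å in the path's last minimum.

How high is the step? We arrive at a 7.5 kcal/mol barrier. The blind forecast of 8.0 kcal/mol for the barrier proved 0.5 kcal/mol too high. And where does the step finish? Our last number is a reaction energy that comes to -34.1 kcal/mol between the minima at either end. The barrier rests on a single initial conformer. The potential approximates ωB97M-V/def2-TZVPD.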